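Study note on one step, as drawn: `[CH2:5]=[S+:6][O-:1].CC(C)C(=O)[CH:8]=[CH2:2]>>CC(C)C(=O)[C@@H:8]1[CH2:5][S:6][O:1][CH2:2]1`.

Groups, to start with. One partner is a three-atom unit: a methylene carbon C5 double-bonded to S6, and S6 singly bonded to O1, with a formal plus on S6 and a formal minus on O1. C5 carries two hydrogens, and S6 and O1 carry none. The other partner is a ketone with an isopropyl group on one side of the carbonyl and a vinyl group on the other. C8 is the inner vinyl carbon, with one hydrogen, attached directly to the carbonyl carbon. C2 is the methylene end of the vinyl group, bonded to C8 and two hydrogens. So the acyl group stands on C8 and one atom away from C2. The carbonyl oxygen and the isopropyl carbons carry no labels and keep their bonds as drawn.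

Now the new connections. The product joins C5 to C8 and O1 to C2, so each end of the three-atom unit meets one end of the vinyl group. Walk round the product: C8, C5, S6, O1, C2, back to C8. That is a ring of five atoms, with S6 and O1 as neighbours in it and the acyl group outside the ring on C8. C8 is a stereocentre as drawn. Both formal charges are gone in the product, where S6 is a neutral sulfur with two single bonds. Two bonds form in this step, C5-C8 and O1-C2. S6-O1 is drawn single on both sides. At the transition state the reacting atoms form a ring of five atoms; the approach is endo, and the ketone's carbonyl group is s-cis to the reacting C8-C2 double bond. How high is the climb to that saddle point?

Each number in a solvent rests on single points at the gas-phase geometries, in electronic energy at B3LYP-D3(BJ)/def2-SVP, and is set against the gas phase; the barrier is counted from the complex of the two partners; up to 0.5 kcal/mol counts as about the same.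

The calculation finds a barrier of 11.6 kcal/mol in the gas phase for this step.

Acetonitrile raises the barrier by 0.5 kcal/mol in the conductor-like model and lowers it by 0.1 kcal/mol in SMD: both count as about the same as in the gas phase.

Toluene raises the barrier by 0.3 kcal/mol in the conductor-like model and lowers it by 0.3 kcal/mol in SMD: both count as about the same as in the gas phase.

In the conductor-like model the barrier comes out about the same in acetonitrile and in toluene: 0.2 kcal/mol apart.

Charges are IAO charges.

The labelled atoms are C5, S6 and O1 of the three-atom unit and C8 and C2 of the vinyl group; at them C5-C8 and O1-C2 form, C5-S6 drops to a single bond and C8-C2 drops to a single bond.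

At the transition state the labelled atoms bear 0.49 e less charge, signs aside, than at the reactant end of the path.

Of every 100 steps computed alike whose labelled atoms bear over 0.10 e less charge, signs aside, at the transition state, acetonitrile in the conductor-like model lowers the barrier in 31, leaves it about the same in 35 and raises it in 34: this step is one of the 35 with about the same barrier; in SMD acetonitrile leaves this step's barrier about the same. The def2-SVP basis is too small for the bonds of oxidised sulfur. On the same geometries the more reliable ωB97M-V/def2-TZVP gives this step a gas-phase barrier of 19.9 kcal/mol.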